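`CC(=O)[C:1]#[N+:8][O-:9].C[C:7]#[C:2]C1CCC1`

Which bonds change in this step, how high is its barrier, and what margin belongs on a further step of its class? An acetyl group sits on C1 of `CC(=O)[C:1]#[N+:8][O-:9]`, where C1 is triply bonded to N8, N8 bears the formal positive charge and O9 the formal negative one. In `C[C:7]#[C:2]C1CCC1`, a methyl group sits on C7 and a cyclobutyl ring on C2, at the two ends of the triple bond C7-C2. These two molecules give `CC(=O)[c:1]1[n:8][o:9][c:2](C2CCC2)[c:7]1C`. As drawn, from left to right, this step is a 1,3-dipolar cycloaddition of a nitrile oxide to an alkyne. Two bonds form. C1-C7 is the new bond that joins the carbon bearing the acetyl group to the carbon bearing the methyl group. O9-C2 is the new bond that joins the oxygen to the carbon bearing the cyclobutyl ring. C1-N8 and C7-C2, both triple in the reactants, are double bonds in the product. The formal charges on N8 and O9 are gone from the product as drawn. The product's new ring has five atoms, in the order C1, N8, O9, C2, C7. The zero of every barrier is the separated molecules; the level is B3LYP-D3(BJ)/def2-SVP throughout, and the kind of energy is electronic; no structure was relaxed in a solvent model: each such model acts on the gas-phase geometries as they are. This step's barrier is 8.5 kcal/mol in the gas phase and 10.0 kcal/mol in a conductor-like polarizable continuum model of toluene: the change of medium shifts the barrier by +1.5 kcal/mol. With 285 steps of this class counted, eight of ten shifts lie from +0.6 kcal/mol to +1.6 kcal/mol, around a median of +1.1 kcal/mol; this step, itself counted, lies within that span. With a further step of the class in view, the estimate of the barrier in the conductor-like model of toluene is the value in the gas phase plus 1.1 kcal/mol, the margin being 0.5 kcal/mol, the farthest that the span runs from its median; the margin is as wide as the shift scatters in the class and says nothing of a model's accuracy. Carried out on this step, the rule gives 8.5 kcal/mol plus 1.1 kcal/mol, that is 9.6 kcal/mol; the calculation in the conductor-like model of toluene gives 10.0 kcal/mol, so that 0.4 kcal/mol lies between the two, inside the margin; with nothing added the gap would be 1.5 kcal/mol.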